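Faced with `COCC[S:9]C.COC(=O)[CH2:3][Cl:8]>>COCC[S@@+:9](C)[CH2:3]C(=O)OC.[Cl-:8]`, the forecaster reasoned that a lone pair on S9 would reach C3 from the side opposite Cl8. As drawn, from left to right, this step is a bimolecular alkylation of a sulfide by an alkyl halide to a sulfonium salt. Partner A is `COCC[S:9]C`, which bears S9, and partner B is `COC(=O)[CH2:3][Cl:8]`, which bears C3 and Cl8. As drawn, S9-C3 forms and C3-Cl8 breaks in the same step, and S9 in the product is bonded to three carbons and carries a formal positive charge.

The forecaster pictured one continuous displacement, with the substituents on C3 expected to flatten toward a trigonal arrangement while C3-Cl8 would stretch and S9-C3 would build. The forecaster argued that the ester group next to C3 would be the main activator. Its carbonyl should lie conjugated with the orbital developing on the flattened carbon, and that overlap should stabilise the transition state. Sulfur was thought to be soft and polarizable, and the two alkyl groups on S9 should make it a reasonable donor. Two neutral partners would become a cation and an anion, so the polar medium should lower the barrier relative to the gas phase. The forecaster assumed a loosely bound reactant complex, and it inferred from all this a figure for the barrier counted from that complex. For the geometry, the forecaster thought that the large sulfur atom would make S9-C3 long at the transition state. C3-Cl8 should stretch from its value in the reactant. With both partial bonds at a like stage, the forecaster concluded that the transition state would be central.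

The calculation locates a saddle point with a single imaginary frequency of 424i cm-1, and the path has a single stage. At that saddle point the reacting atoms span an angle S9-C3-Cl8 of 174° at the transition state. On the leaving side, the path opens with C3-Cl8 measuring 1.80 Å at the reactant end of the path. The saddle point then has C3-Cl8 measuring 2.34 Å at the transition state. The forecast of 2.32 Å for C3-Cl8 came out 0.02 Å too short, which counts as a hit. On the entering side, the optimised structure has S9-C3 measuring 2.44 Å. The forecast of 2.40 Å for S9-C3 came out 0.04 Å too short, which counts as a hit. The path ends with S9-C3 measuring 1.82 Å at the product end of the path. Turning to the motion across the saddle point, of the stretching of the two forming and breaking bonds in the imaginary mode, S9-C3 makes up 50%, and of the stretching of the two forming and breaking bonds in the imaginary mode, C3-Cl8 makes up 50%.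

The next question is how far each bond has come. Here, by bond order is meant the Wiberg bond order in the IAO basis, by charge the IAO charge, at B3LYP-D3(BJ)/ma-def2-SVP (with p functions on hydrogen). The saddle point carries an S9-C3 bond order of 0.41 at the transition state and a C3-Cl8 bond order of 0.44. Counted against the two ends of the path, S9-C3 stands at 42% of its change in bond order, and C3-Cl8 stands at 58% of its change in bond order. The two forming and breaking bonds have made 50% of their change in bond order on average, with a synchronicity of 0.84 at the transition state. The blind forecast that the transition state would be central holds: this is a central transition state.

What happens to the charge on the three reacting atoms? The path starts from a charge of 0.03 e on S9 at the reactant end of the path, a charge of -0.27 e on C3 and a charge of -0.11 e on Cl8. The saddle point shows a charge of 0.31 e on S9 at the transition state, a charge of -0.19 e on C3 and a charge of -0.59 e on Cl8. Partner by partner, partner A has given up 0.40 e of charge at the transition state, and partner B has taken up 0.40 e of charge at the transition state. Among the frontier orbitals of the two partners, the gap from the HOMO of partner A to the LUMO of partner B at B3LYP-D3(BJ)/ma-def2-SVP (with p functions on hydrogen), 5.8 eV, is smaller than the gap from the HOMO of partner B to the LUMO of partner A at B3LYP-D3(BJ)/ma-def2-SVP (with p functions on hydrogen), 8.7 eV.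

What remains is the energy of the step. The level is ωB97M-V/def2-TZVP//B3LYP-D3(BJ)/ma-def2-SVP (with p functions on hydrogen) in a conductor-like polarizable continuum model of acetonitrile and the energies are given in electronic energy, unless something else is named; a barrier is counted from the complex of the two partners; the geometries were optimised in that medium too. The step as drawn carries a -1.3 kcal/mol reaction energy in electronic energy between the minima at the two ends of the path at ωB97M-V/def2-TZVP//B3LYP-D3(BJ)/ma-def2-SVP (with p functions on hydrogen) in a conductor-like polarizable continuum model of acetonitrile. Split into distortion and interaction at the saddle point, the electronic distortion energy of partner B at B3LYP-D3(BJ)/ma-def2-SVP (with p functions on hydrogen) in a conductor-like polarizable continuum model of acetonitrile, 26.8 kcal/mol, is larger than that of partner A, 0.4 kcal/mol. Between the two partners the calculation has an electronic interaction energy of -18.0 kcal/mol between the two distorted partners at the transition state at B3LYP-D3(BJ)/ma-def2-SVP (with p functions on hydrogen) in a conductor-like polarizable continuum model of acetonitrile. For the climb from the complex, the barrier in electronic energy above the complex of the two partners in a conductor-like polarizable continuum model of acetonitrile, always with the saddle point and the minima on both sides as optimised at B3LYP-D3(BJ)/ma-def2-SVP (with p functions on hydrogen), comes to 15.6 kcal/mol at B3LYP-D3(BJ)/ma-def2-SVP (with p functions on hydrogen), 24.1 kcal/mol at M06-2X/def2-TZVP, 19.8 kcal/mol at PBE0-D3(BJ)/def2-TZVP, 24.4 kcal/mol at ωB97X-D/def2-TZVP and 24.2 kcal/mol at ωB97M-V/def2-TZVP. The blind forecast of 19.0 kcal/mol for the barrier in electronic energy above the complex of the two partners at ωB97M-V/def2-TZVP//B3LYP-D3(BJ)/ma-def2-SVP (with p functions on hydrogen) in a conductor-like polarizable continuum model of acetonitrile came out 5.2 kcal/mol too low.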